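`COC[N+:3]([B-:7](Cl)(Cl)[CH2:5][CH:4]=[CH2:9])=[CH2:6]`

I start with the ring of six reacting atoms: N3, B7, C5, C4, C9, C6. I go round it in that order: N3 to B7, B7 to C5, C5 to C4, C4 to C9, then C9 to C6, then C6 to N3. Five of these six links are drawn in the reactant. C9 to C6 is the open one.

The step as drawn is `COC[N+:3]([B-:7](Cl)(Cl)[CH2:5][CH:4]=[CH2:9])=[CH2:6]>>COC[N:3]([B:7](Cl)Cl)[CH2:6][CH2:9][CH:4]=[CH2:5]`.

As drawn, from left to right, this step is a transfer of the allyl group from boron to the imine carbon within the adduct of an allylborane with an imine, over a ring of six, giving an aminoborane.

Now I read the structures. In the reactant, N3 carries the positive formal charge and B7 the negative one. N3 is double-bonded to C6, a methylene end. B7 holds two chlorines and C5. C5 is joined to C4, and C4 is double-bonded to C9, the terminal methylene. The methoxymethyl group on N3 lies outside the ring, and no drawn bond in it changes.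

In the product, neither N3 nor B7 carries a formal charge. N3 holds C6 and B7. C6 is joined to C9, C9 to C4, and C4 is double-bonded to C5.

So the drawing commits me. C9-C6 forms. C5-B7 breaks. C9-C4 drops to a single bond. C4-C5 rises to a double bond. N3-C6 drops to a single bond.

I fix my terms now: the setting, unless another is named: electronic energy, B3LYP-D3(BJ)/def2-SVP, the gas phase, with a barrier measured from the minimum at the reactant end of the path. The transition state computed for this step is a boat. As for the bonds, charges are IAO charges and bond orders are Wiberg bond orders in the IAO basis.

I walk the path and watch two pairs of atoms, C9 with C6 and C5 with B7. 27% of the way along the stretch of the path in which the bonds change, the electronic energy at B3LYP-D3(BJ)/def2-SVP in the gas phase lies 7.0 kcal/mol above the minimum at the reactant end of the path; C9-C6 measures 2.46 Å (bond order 0.15), C5-B7 measures 1.70 Å (0.82).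

Where does the transition state lie? The transition state lies at 51% of the stretch of the path in which the bonds change.

How high does the path climb? The calculation gives an 11.9 kcal/mol barrier at B3LYP-D3(BJ)/def2-SVP in the gas phase, in electronic energy, above the minimum at the reactant end of the path. Next to that stands a 15.8 kcal/mol barrier at ωB97M-V/def2-TZVP//B3LYP-D3(BJ)/def2-SVP in the gas phase, in electronic energy, above the minimum at the reactant end of the path.

How far have the forming and breaking bonds come at that saddle point? At the transition state the two forming and breaking bonds stand, on average, at 42% of their change in bond order; under 40% counts as early and over 60% as late, so it is central; the per cent of the stretch measures something else, the place on the way.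

I commit to the overall form: the path runs in one stage.

I go on past the saddle point and look at C9-C6 and C5-B7 again. 97% of the way along the stretch of the path in which the bonds change, the electronic energy at B3LYP-D3(BJ)/def2-SVP in the gas phase lies 12.4 kcal/mol below the minimum at the reactant end of the path; C9-C6 measures 1.59 Å (bond order 0.95), C5-B7 measures 2.57 Å (0.07).

At 97% of that stretch the path is not yet at its end: the energy there lies 12.2 kcal/mol above the minimum at the product end of the path. The step has a reaction energy of -24.6 kcal/mol at B3LYP-D3(BJ)/def2-SVP in the gas phase, in electronic energy, between the minima at the two ends of the path.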